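Which groups sit on the reacting atoms of `COC(OC)[C:9]#[C:5][CH2:6][O:7][C:4](C)=[CH2:3]>>COC(OC)[C:9]([CH2:3][C:4](C)=[O:7])=[C:5]=[CH2:6]`? C4 bears a methyl group and the terminal methylene C3, and O7 links it to the methylene C6. C5 is the alkyne carbon next to C6, and its partner C9 carries a carbon with two methoxy groups.

The step drawn here, read from left to right, is a propargyl Claisen-type [3,3]-sigmatropic rearrangement to an allene.

What must change? C3-C9 forms and O7-C6 breaks. C4-O7 rises to a double bond, C3-C4 drops to a single bond, C6-C5 rises to a double bond, and the triple bond C5-C9 drops to a double bond. At the transition state the reacting atoms form a ring of six atoms.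

What would all this cost? The forecaster reasoned that the main expense would be bending the linear alkyne so that C9 could reach C3. It reasoned that partly breaking the carbon-oxygen bond would add to that. The forecaster expected the methyl group on C4 to ease the climb slightly. It judged that the barrier would lie a little above that of a plain allyl vinyl ether. The forecaster argued that the step would gain by trading a carbon-oxygen single bond and a carbon-carbon double bond for a strong carbonyl and a carbon-carbon single bond. It expected the change from alkyne to allene to give some of that back, so the step should be clearly but moderately downhill.

A sceptic first asks what a barrier is to mean: here the level is ωB97M-V/def2-TZVP//B3LYP-D3(BJ)/def2-SVP in the gas phase, energies are told in electronic energy and a barrier is measured from the reactant at its lowest located minimum, save where something else is named. On those terms the calculation gives a 30.5 kcal/mol barrier in electronic energy above the reactant at its lowest located minimum at ωB97M-V/def2-TZVP//B3LYP-D3(BJ)/def2-SVP in the gas phase. The blind forecast of 31.0 kcal/mol for the barrier in electronic energy above the reactant at its lowest located minimum at ωB97M-V/def2-TZVP//B3LYP-D3(BJ)/def2-SVP in the gas phase turned out 0.5 kcal/mol too high, which counts as a hit.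

Is that the one possible zero? The path offers a second starting point, the minimum at its reactant end. For that one the calculation shows a 30.5 kcal/mol barrier in electronic energy above the minimum at the reactant end of the path at ωB97M-V/def2-TZVP//B3LYP-D3(BJ)/def2-SVP in the gas phase.

How much hangs on the method? Level after level on the same structures (the saddle point and the minima on both sides, from B3LYP-D3(BJ)/def2-SVP), the barrier in electronic energy above the reactant at its lowest located minimum in the gas phase reads 26.1 kcal/mol at B3LYP-D3(BJ)/def2-SVP, 30.7 kcal/mol at M06-2X/6-311+G(d,p), 25.9 kcal/mol at PBE0-D3(BJ)/def2-TZVP, 31.0 kcal/mol at ωB97X-D/def2-TZVP and 30.5 kcal/mol at ωB97M-V/def2-TZVP. What does each shift come to? With B3LYP-D3(BJ)/def2-SVP as the reference, M06-2X/6-311+G(d,p)//B3LYP-D3(BJ)/def2-SVP gives a barrier, counted from the reactant at its lowest located minimum, that is 4.6 kcal/mol higher, in electronic energy in the gas phase. Then, with B3LYP-D3(BJ)/def2-SVP as the reference, ωB97X-D/def2-TZVP//B3LYP-D3(BJ)/def2-SVP gives a barrier, counted from the reactant at its lowest located minimum, that is 4.9 kcal/mol higher, in electronic energy in the gas phase. Finally, with B3LYP-D3(BJ)/def2-SVP as the reference, PBE0-D3(BJ)/def2-TZVP//B3LYP-D3(BJ)/def2-SVP moves the barrier, counted from the reactant at its lowest located minimum, by no more than 0.2 kcal/mol, in electronic energy in the gas phase: the two values count as about the same.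

Where does the step lead? The path ends with a -23.6 kcal/mol reaction energy in electronic energy between the minima at the two ends of the path at ωB97M-V/def2-TZVP//B3LYP-D3(BJ)/def2-SVP in the gas phase. The path also has a -25.8 kcal/mol reaction energy in electronic energy between the minima at the two ends of the path at B3LYP-D3(BJ)/def2-SVP in the gas phase. The step shows a -27.1 kcal/mol reaction energy in electronic energy between the reactant and the product, each at its lowest located minimum at ωB97M-V/def2-TZVP//B3LYP-D3(BJ)/def2-SVP in the gas phase. The blind forecast of -14.0 kcal/mol for the reaction energy in electronic energy between the reactant and the product, each at its lowest located minimum at ωB97M-V/def2-TZVP//B3LYP-D3(BJ)/def2-SVP in the gas phase turned out 13.1 kcal/mol too high.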